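`Cl[C:4]#[N+:9][O-:5].C[Si](C)(C)/[CH:3]=[CH:7]\C>>C[Si](C)(C)[C@@H:3]1[C:4](Cl)=[N:9][O:5][C@@H:7]1C`

`Cl[C:4]#[N+:9][O-:5].CC/[CH:3]=[CH:7]\C>>CC[C@@H:3]1[C:4](Cl)=[N:9][O:5][C@@H:7]1C`

As drawn, from left to right, either reaction is a 1,3-dipolar cycloaddition of a nitrile oxide to an alkene.

In the trimethylsilyl member and the ethyl member alike, the nitrile oxide is the same molecule: a chain of C4, N9 and O5, with chlorine on C4, a triple bond C4-N9, a formal positive charge on N9 and a formal negative charge on O5. The alkene is built alike up to one group: a C3-C7 double bond, each end carrying one hydrogen, with a methyl group on C7 and the substituents on C3 and C7 cis as drawn. In both reactions the two ends of the nitrile oxide, C4 and O5, join the two ends of the alkene: C4-C3 forms and O5-C7 forms. The C3-C7 bond drops to a single bond, and the C4-N9 triple bond becomes a double bond. No atom departs. The one group that is changed sits directly on C3, an end of the new bond C4-C3: a trimethylsilyl group, joined through silicon, in the trimethylsilyl member, and an ethyl group, joined through its methylene carbon, in the ethyl member. Each product is a dihydroisoxazole, a ring of five atoms, C3, C4, N9, O5 and C7, bearing chlorine on C4, methyl on C7 and the changed group on C3.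

The zero of both barriers is the separated molecules; all barriers here are electronic energies in the gas phase; no lower barrier is named where the two lie within 1.0 kcal/mol; both levels are asked on one set of geometries, optimised at B3LYP-D3(BJ)/def2-SVP.

At M06-2X/def2-TZVP, the trimethylsilyl member has a barrier of 10.1 kcal/mol and the ethyl member one of 11.9 kcal/mol: the trimethylsilyl member has the lower one, by 1.8 kcal/mol.

At ωB97M-V/def2-TZVP the barrier is 7.1 kcal/mol for the trimethylsilyl member and 9.1 kcal/mol for the ethyl member; the gap is 2.0 kcal/mol, and the lower barrier is the trimethylsilyl member's.

From M06-2X/def2-TZVP to ωB97M-V/def2-TZVP the trimethylsilyl member's barrier moves by -3.0 kcal/mol and the ethyl member's by -2.8 kcal/mol; taken as the ethyl member's barrier less the trimethylsilyl member's, the gap is +1.8 kcal/mol at M06-2X/def2-TZVP and +2.0 kcal/mol at ωB97M-V/def2-TZVP, a move of 0.2 kcal/mol.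

Taking the counted pairs of the class together, 865 pairs of 961 reactions, a gap moves by 0.2 kcal/mol in the median where a barrier moves by 3.1 kcal/mol (sizes alone), and by 0.6 kcal/mol or less in eight pairs of ten; of the 479 pairs whose gap is called at M06-2X/def2-TZVP, the order is kept at ωB97M-V/def2-TZVP by 462, turned round by none and too close to call for 17; the count holds this pair too.

Turning to a further pair of the class, carry the gap over from M06-2X/def2-TZVP to ωB97M-V/def2-TZVP unchanged and allow 0.6 kcal/mol, which covers eight cases of ten; the barriers themselves move at least twice as far: 3.1 kcal/mol in the median against 0.2 kcal/mol; none of these numbers says how accurate either level is.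

For this pair the gap's move is 0.2 kcal/mol: within the 0.6 kcal/mol of eight in ten; the order of the two holds, with the trimethylsilyl member the lower at M06-2X/def2-TZVP as at ωB97M-V/def2-TZVP.

How often such an estimate holds was counted on some computed cases of the class; for further cases it may hold less often.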